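With two new bonds to make in one step, which of them has come further at the saddle point?

The step is drawn as `C1CC[CH:8]=[N+:1]([O-:3])C1.FC(F)(F)[N:9]=[CH2:5]>>FC(F)(F)[N:9]1[C@H:8]2CCCC[N:1]2[O:3][CH2:5]1`.

The step drawn here, read from left to right, is a 1,3-dipolar cycloaddition of a nitrone to an imine.

Partner A is `[O-:3][N+:1]1=[CH:8]CCCC1`, which bears N1, O3 and C8, and partner B is `[CH2:5]=[N:9]C(F)(F)F`, which bears C5 and N9.

Start with the drawing. Partner A is a six-membered ring with a formal positive charge on N1 and a formal negative charge on O3. C8 is doubly bonded to N1 and carries one hydrogen. In partner B, C5 is a methylene end doubly bonded to N9, and N9 carries the trifluoromethyl group. The product fixes which atom meets which: C8 goes to N9, and O3 goes to C5. Two bonds form, C8-N9 and O3-C5. C8-N1 drops to a single bond, and N9-C5 drops to a single bond. The product has a new five-membered ring fused to the six-membered ring.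

How far apart are the reacting atoms at the saddle point? The transition state is endo, and the optimised structure has lengths of 2.15 Å for C8-N9 and 1.64 Å for O3-C5 at the transition state. The finished ring has C8-N9 measuring 1.49 Å at the product end of the path and O3-C5 measuring 1.42 Å.

How far has each bond come in electronic terms? The charges are IAO charges and the bond orders are of Wiberg's kind, in the IAO basis, at B3LYP-D3(BJ)/def2-SVP. The saddle point has a C8-N9 bond order of 0.34 at the transition state and an O3-C5 bond order of 0.68. The two drawn double bonds show a C8-N1 bond order of 1.43 and an N9-C5 bond order of 1.25. That settles the opening question: O3-C5 is further along than C8-N9 at the transition state. In the calculation, C8-N9 has covered 34% of the way to its product bond order at the transition state, and O3-C5 has covered 66% of the way to its product bond order.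

Where does this point lie between the two ends, and does anything interrupt the path? On average the two forming bonds stand at 50% of their change in bond order, and the saddle point is central. The path runs in one stage, with a synchronicity of 0.68 at the transition state.

Which partner gives electrons? Partner A has given up 0.26 e of charge at the transition state, and partner B has taken up 0.26 e of charge at the transition state. O3 carries -0.52 e on O3 at the reactant end of the path and -0.36 e on O3 at the transition state. N9 carries -0.35 e on N9 at the reactant end of the path and -0.45 e on N9 at the transition state. And the frontier orbitals? The gap from the HOMO of partner B to the LUMO of partner A at B3LYP-D3(BJ)/def2-SVP, 7.9 eV, is larger than the gap from the HOMO of partner A to the LUMO of partner B at B3LYP-D3(BJ)/def2-SVP, 3.9 eV.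

What does it cost to bring each partner into shape? Unless something else is named, barriers are counted from the complex of the two partners and given in electronic energy with zero-point energy, in the gas phase, at ωB97M-V/def2-TZVP//B3LYP-D3(BJ)/def2-SVP. For the bending alone, the electronic distortion energy of partner B at B3LYP-D3(BJ)/def2-SVP in the gas phase, 23.8 kcal/mol, is larger than that of partner A, 15.8 kcal/mol. Between the two bent partners the calculation finds an electronic interaction energy of -44.8 kcal/mol between the two distorted partners at the transition state at B3LYP-D3(BJ)/def2-SVP in the gas phase.

How high is the climb from the complex? The step has a barrier that comes to 10.2 kcal/mol in electronic energy with zero-point energy above the complex of the two partners at ωB97M-V/def2-TZVP//B3LYP-D3(BJ)/def2-SVP in the gas phase.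

Where does the step end? The path closes with a reaction energy of -12.9 kcal/mol in electronic energy with zero-point energy between the minima at the two ends of the path at ωB97M-V/def2-TZVP//B3LYP-D3(BJ)/def2-SVP in the gas phase.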